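What sits at the reacting atoms, as drawn? In `C[c:6]1[n:5][cH:11][cH:9][n:1][n:2]1.C[C:10](C1CC1)=[CH2:4]>>C[C@:6]12[N:5]=[CH:11][C@H:9]([N:1]=[N:2]1)[C@@:10](C)(C1CC1)[CH2:4]2`, a methyl group stands on C6 of the azine, and C10 of the alkene carries a methyl group and a cyclopropyl ring.

The step drawn here, read from left to right, is a Diels-Alder reaction of an azine with an alkene.

What does each molecule consist of? `C[c:6]1[n:5][cH:11][cH:9][n:1][n:2]1` is the azine: a six-membered ring of three nitrogen and three carbon atoms, running C6, N5, C11, C9, N1, N2 and back to C6. C6 lies between N5 and N2 and has no hydrogen. C9 lies between N1 and C11, and each of C9 and C11 carries one hydrogen. `[CH2:4]=[C:10](C)C1CC1` is the alkene: its double bond joins C10 to C4, a methylene end with two hydrogens.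

Where in the ring are the two reacting carbons? C6 and C9 stand opposite each other, with two atoms on each path between them: N5 and C11 on one path, N2 and N1 on the other.

Which bonds are new? Two bonds form, C6-C4 and C9-C10. The methylene end joins the ring carbon with the methyl group, and C10 joins the ring carbon with the hydrogen.

What becomes of the bonds already there? C4-C10 drops to a single bond. In the ring, C6-N2, N1-C9, C6-N5 and C11-C9 each drop to a single bond, while N2-N1 and N5-C11 each rise to a double bond. No bond breaks.

What is new in the product? In `C[C@:6]12[CH2:4][C@:10](C)(C3CC3)[C@H:9]([CH:11]=[N:5]1)[N:1]=[N:2]2`, C6 and C9 are bridgehead atoms joined by three two-atom bridges: N2-N1, N5-C11 and C4-C10. C6 bears its methyl group at one bridgehead, and C10 bears its methyl group and cyclopropyl ring in the new carbon bridge.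

B3LYP-D3(BJ)/def2-SVP, gas phase, for energies, geometries and harmonic frequencies alike; in this class two molecules meet at the saddle point, and both barriers count from the separated molecules.

The energy that vibrations keep at absolute zero, the zero-point energy, differs between starting point and saddle point: that difference is added.

The barrier goes from 16.1 kcal/mol in electronic energy to 17.9 kcal/mol with zero-point energy: by +1.8 kcal/mol.

223 reactions of the class are counted: their median correction is +1.8 kcal/mol, and four of five run from +1.5 kcal/mol to +2.1 kcal/mol.

A margin of 0.3 kcal/mol around the electronic barrier plus 1.8 kcal/mol took in at least four in five of these reactions: keep it for a further reaction.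

For this reaction the sum is 17.9 kcal/mol, the computed barrier 17.9 kcal/mol: a gap of 0.0 kcal/mol, inside the margin.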